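Notes to self on this azide and this alkene, so I can rebuild the argument later.

Start with the drawing. The azide `Fc1c(F)c(F)c([N:1]=[N+:3]=[N-:6])c(F)c1F` has a pentafluorophenyl ring on N1, N3 in the middle and N6 bare at the far end. The alkene `C[C:8](C(=O)C(F)(F)F)=[CH2:7]` has a methylene end, C7, and a substituted end, C8, which bears a methyl group and a trifluoroacetyl group. Each partner has two distinct ends, so there are two ways to join them, and either way a ring of five atoms closes.

The substituted carbon at substituted nitrogen path is `Fc1c(F)c(F)c([N:1]=[N+:3]=[N-:6])c(F)c1F.C[C:8](C(=O)C(F)(F)F)=[CH2:7]>>C[C@:8]1(C(=O)C(F)(F)F)[N:1](c2c(F)c(F)c(F)c(F)c2F)[N:3]=[N:6][CH2:7]1`. Here N1-C8 forms and N6-C7 forms, and the aryl-bearing N1 ends up bonded to C8. The substituted carbon at terminal nitrogen path is `Fc1c(F)c(F)c([N:1]=[N+:3]=[N-:6])c(F)c1F.C[C:8](C(=O)C(F)(F)F)=[CH2:7]>>C[C@@:8]1(C(=O)C(F)(F)F)[N:6]=[N:3][N:1](c2c(F)c(F)c(F)c(F)c2F)[CH2:7]1`. Here N1-C7 forms and N6-C8 forms, and N6, with no group of its own, ends up bonded to C8. In both drawings the carbon-carbon double bond drops to a single bond, and N1-N3 drops to a single bond as well.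

What would one say from the structures alone? The trifluoroacetyl group should pull density out of the double bond and leave the alkene's empty orbital with its largest lobe on C7. The forecaster mistakenly reasoned that the azide's filled orbital would sit mainly on N6 despite the ring on N1; in an azide that orbital is larger on the substituted nitrogen, here N1. From that premise it judged that the pairing of N6 with C7 would dominate. The forecaster reasoned that N6-C7 would form well ahead of N1-C8 and that the price of joining the two substituted ends would be deferred along the path. The forecaster argued, from the same mistaken premise, that the other path would lose the orbital match, and wrongly held that it would keep the same trouble, though that path does not join the two substituted ends. The forecaster expected that the substituted carbon at substituted nitrogen path would have the lower barrier.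

Energies from here on: energies are given in electronic energy at ωB97M-V/def2-TZVP//B3LYP-D3(BJ)/def2-SVP in the gas phase and a barrier is counted from the separated molecules, unless something else is named. Now the two barriers. The blind forecast that the substituted carbon at substituted nitrogen path would have the lower barrier does not hold: the barrier in electronic energy above the separated molecules at ωB97M-V/def2-TZVP//B3LYP-D3(BJ)/def2-SVP in the gas phase on the substituted carbon at terminal nitrogen path, 14.7 kcal/mol, and that on the substituted carbon at substituted nitrogen path, 15.0 kcal/mol, are about the same. As a spacing, the barrier in electronic energy above the separated molecules at ωB97M-V/def2-TZVP//B3LYP-D3(BJ)/def2-SVP in the gas phase of the substituted carbon at substituted nitrogen path and that of the substituted carbon at terminal nitrogen path lie 0.3 kcal/mol apart, which counts as about the same. For these notes, the substituted carbon at terminal nitrogen path and the substituted carbon at substituted nitrogen path lie too close to name a winner.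

What do the two saddle points look like? Both transition states have their reacting atoms in a ring of five atoms, and the carbonyl group on C8 is s-trans in each. A convention I need for the rest: charges are IAO charges and bond orders are Wiberg bond orders in the IAO basis, at B3LYP-D3(BJ)/def2-SVP. On where they sit along the path, the transition state is early in both paths. Two measures can be set aside at once: the two paths are about the same in the mean share of their change in bond order that the two forming bonds have made and the charge on N6, all at the transition state.

So what differs? Take the balance between the two forming bonds. The synchronicity at the transition state of the substituted carbon at substituted nitrogen path, 0.71, is smaller than that at the transition state of the substituted carbon at terminal nitrogen path, 0.86. At the transition state of the substituted carbon at substituted nitrogen path, N1-C8 is less advanced than N6-C7.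

Now the charge on N1. The charge on N1 at the transition state of the substituted carbon at terminal nitrogen path, -0.15 e, is more positive than that at the transition state of the substituted carbon at substituted nitrogen path, -0.18 e. Then the carbons, one path at a time. The substituted carbon at substituted nitrogen path has a charge of 0.01 e on C8 at the transition state of the substituted carbon at substituted nitrogen path beside a charge of -0.25 e on C7. The substituted carbon at terminal nitrogen path has a charge of -0.05 e on C8 at the transition state of the substituted carbon at terminal nitrogen path beside a charge of -0.21 e on C7.

Past the saddle points sit the two ring products. The reaction energy in electronic energy between the separate, relaxed molecules of the two sides at ωB97M-V/def2-TZVP//B3LYP-D3(BJ)/def2-SVP in the gas phase on the substituted carbon at substituted nitrogen path, -23.8 kcal/mol, is higher than that on the substituted carbon at terminal nitrogen path, -25.4 kcal/mol.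

Last check, the geometry's own level: the barrier in electronic energy above the separated molecules at B3LYP-D3(BJ)/def2-SVP in the gas phase on the substituted carbon at substituted nitrogen path, 7.4 kcal/mol, is lower than that on the substituted carbon at terminal nitrogen path, 8.6 kcal/mol.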